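Which bonds change in this step, how high is its barrier, and what should I allow for on the next step of its kind?

Let us begin with the drawing and with what stands on the reacting atoms: `CC(C)C[C:5]#[N+:3][S-:2].FC(F)(F)[C:8]#[CH:7]>>CC(C)C[c:5]1[n:3][s:2][c:8](C(F)(F)F)[cH:7]1`. As drawn, from left to right, this step is a 1,3-dipolar cycloaddition of a nitrile sulfide to an alkyne.

The nitrile sulfide is a chain of three atoms: C5, N3 and S2. C5 carries an isobutyl group through its methylene end and is joined to N3 by a triple bond. N3 has the formal positive charge. S2 has the formal negative charge, and N3 is its one neighbour. The alkyne brings two reacting atoms, the two ends of its triple bond. C8 carries the trifluoromethyl group with its three fluorine atoms, and C7 carries one hydrogen.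

Now take the bonds. Two bonds form, and each joins one end of the chain to one end of the alkyne. C5-C7 is a new bond between the carbon of the nitrile sulfide and the alkyne carbon with the hydrogen. S2-C8 is a new bond between the sulfur and the alkyne carbon with the trifluoromethyl group. C5-N3 and C7-C8 stay in place, but neither remains a triple bond. The nitrogen and the sulfur stay bonded to each other.

What is new on the right is a ring of five atoms: one sulfur, one nitrogen and three carbons. N3 and S2 have no formal charge there. C5 bears the isobutyl group, C7 its hydrogen and C8 the trifluoromethyl group.

Geometries from B3LYP-D3(BJ)/def2-SVP; on them electronic energies in the gas phase, barriers from the separated molecules. At B3LYP/def2-SVP this step's barrier is 9.8 kcal/mol, at B3LYP-D3(BJ)/def2-SVP 3.9 kcal/mol: a move by -5.9 kcal/mol. Eight of ten of the 298 steps of its class computed alike show a move between -10.0 kcal/mol and -6.1 kcal/mol, with a median of -8.1 kcal/mol: this step lies over the upper end of that span. What to allow for on a next step of this class computed alike: 2.0 kcal/mol around the barrier at B3LYP/def2-SVP with the class's median added, as in eight of ten or more of these steps. For this step the sum is 1.7 kcal/mol and the barrier at B3LYP-D3(BJ)/def2-SVP 3.9 kcal/mol: 2.2 kcal/mol apart, outside the allowance.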